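Which groups sit at the reacting atoms of `[CH3:8][OH:3].C/[N:9]=[CH:4]/c1cccc(C#N)c1>>[CH2:8]=[O:3].C[NH:9][CH2:4]c1cccc(C#N)c1`? On the left, methanol has C8 bearing the hydroxyl group, O3 with its H3, and three hydrogens, of which H8 is one. The imine has a methyl group on N9, and C4 bears one hydrogen and a benzene ring; the ring carries a cyano group meta to the ring carbon that bears C4. As drawn, from left to right, this step is an uncatalysed transfer of two hydrogens from an alcohol to an imine.

What stands on the right? Methanol has become formaldehyde, with C8 and O3 joined by a double bond and two hydrogens on C8. The imine has become an amine: N9 carries the methyl group, the former H3 and C4, and C4 is a methylene carbon between N9 and the ring.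

Which bonds are new and which are gone? Two bonds form and two break. H8 passes from C8 to C4, with H8-C8 broken and H8-C4 new; H3 passes from O3 to N9, with O3-H3 broken and H3-N9 new. C8-O3 rises to a double bond, and C4-N9 drops to a single bond.

Where do the two hydrogens stand relative to each other? C8 and O3, which give them up, are neighbours in methanol, and C4 and N9, which take them up, are neighbours in the imine.

The comparison is of electronic energies in the gas phase; a reaction energy is the difference between the separate, relaxed molecules of the two sides; one set of geometries, optimised at B3LYP-D3(BJ)/def2-SVP, serves both levels.

The reaction energy of this step is 2.2 kcal/mol at B3LYP-D3(BJ)/def2-SVP, 4.4 kcal/mol at B3LYP-D3(BJ)/def2-TZVP; that is a shift of +2.2 kcal/mol.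

For this class (168 counted steps), the same change of level shifts the reaction energy by +2.1 kcal/mol in the median, by +1.2 kcal/mol to +3.2 kcal/mol in eight of ten; among those counted, this step lies inside that span.

Given a further step of the class, the reaction energy at B3LYP-D3(BJ)/def2-TZVP is estimated as the one at B3LYP-D3(BJ)/def2-SVP plus 2.1 kcal/mol; 1.1 kcal/mol is the margin (how far that span reaches from its median); the margin tells how well the one level can stand in for the other in this class, not how accurate either is.

On this step: 2.2 kcal/mol plus 2.1 kcal/mol gives 4.3 kcal/mol; the calculation at B3LYP-D3(BJ)/def2-TZVP has 4.4 kcal/mol; the difference, 0.1 kcal/mol, is inside the margin.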